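The structure is `Fc1cc[c:7](-[c:3]2nc(-c3ccccc3)[nH:9][c:6]2-[c:2]2[cH:4]cnc3[nH]c[cH:10][c:5]32)[cH:11]c1`. At one end of the drawing lies a fluorophenyl ring, whose carbon C7 is bonded to C3 of an imidazole, a five-membered ring that carries a phenyl ring on the carbon between its two nitrogens. In this ring N9 holds H9, and C6 stands between C3 and N9. From C6 the bond C6-C2 leads to the fused azaindole, where a six-membered ring shares an edge with a five-membered ring, and this bond is the moving part. No bond forms or breaks: this is a turn around the bond that joins two aromatic rings, by way of the flat form. Around C6-C2, C5 belongs to a fused ring, C4 bears a hydrogen, C3 bears an aryl ring and N9 bears a hydrogen. OrbMol v2 (a neural network potential) gave both energies and geometries. Going through the plane brings C3 past C4 and N9 past C5.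

The forecaster, working from the drawing alone, judged both flat arrangements about the moving bond to be crowded on each side. The fluorophenyl ring on C3 was taken to push against C4 and its hydrogen H4, while N9 was thought to direct H9 towards C5 and towards H10 on the pyrrole ring. Overlap between the two aromatic systems seemed to favour flatness only modestly, and the forecaster therefore reasoned that the starting form lay strongly twisted, though short of perpendicular, as some overlap survived and the five-membered ring splayed its substituents outward. At the transition state, the fluorophenyl ring was pictured turning further to present its face to H4, with the exocyclic bonds at C3 and C6 bending apart. The pair H9 and H10 was judged the harder contact, eased by the wide exterior angle of the five-membered ring, with little compensation from any weak attraction around the polar hydrogen on N9. Weighing a phenyl-bearing neighbour together with this contact, and allowing for relaxation, the forecaster settled on a barrier well above that of a simple biaryl and far below that of a locked atropisomer.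

The calculated path runs as follows. In the form it leaves the twist about C6-C2 is about 40°, at the transition state 3°, in the form it reaches about 40°. For the twist at the start the forecast came to 56°, about 16° too wide. The potential mimics ωB97M-V with def2-TZVPD. At the transition state the torsion angle C3-C6-C2-C5 comes to 175°. At the transition state, where C3 meets C4, C11···H4 is down to 2.49 Å, and where N9 passes C5, the nearest approach is H9···H10 at 1.84 Å. C6-C2 keeps the value 1.46 Å from start to end, and in the form it leaves the angle C6-C2-C4 is 122°, at the saddle point 121°, in the form it reaches 122°. C7-C3 turns as well on the way. The scale is gas-phase electronic energy, from the starting minimum. The path from start to end requires a climb of 4.4 kcal/mol to the saddle point. One initial conformer lies behind the barrier. The forecast of 9.0 kcal/mol for the barrier was 4.6 kcal/mol too high. The end minus the start comes to 0.0 kcal/mol, and the two count as level. The passage with C3 facing C5 was not computed.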